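Reading `CC(=O)O[C:9](=[CH2:8])[CH2:6][O:2][S@@:4](=O)C(C)(C)C>>CC(=O)O[C:9]([CH2:8][S:4](=O)(C(C)(C)C)=[O:2])=[CH2:6]` from left to right. C9 carries the acetate ester oxygen and sits between two carbons: C8, a terminal methylene joined to it by the double bond, and C6, a methylene bearing O2. O2 is bonded to S4, which holds a tert-butyl group and one further oxygen. In the product S4 is bonded to C8 and to both oxygens, and the acetate stays on C9. So C6-O2 breaks and C8-S4 forms, while C9-C6 rises to a double bond, C8-C9 drops to a single bond and O2-S4 gains double-bond character. At the transition state the reacting atoms C8, C9, C6, O2 and S4 form a ring of five atoms.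

As drawn, from left to right, this step is a [2,3] rearrangement of an allyl sulfinate to an allyl sulfone.

How high is the barrier of this one saddle point? Does that number stay put when the kind of energy changes? What happens to it at other levels on the same geometries?

Unless something else is named, an energy here is an electronic energy at ωB97M-V/def2-TZVP on geometries from B3LYP-D3(BJ)/def2-SVP in the gas phase and a barrier is counted from the reactant at its lowest located minimum. Start from the bare electronic energy: the step has a 38.1 kcal/mol barrier in electronic energy above the reactant at its lowest located minimum at ωB97M-V/def2-TZVP//B3LYP-D3(BJ)/def2-SVP in the gas phase. The next kind along gives a 36.8 kcal/mol barrier in electronic energy with zero-point energy above the reactant at its lowest located minimum at ωB97M-V/def2-TZVP//B3LYP-D3(BJ)/def2-SVP in the gas phase. Enthalpy comes in as a 36.5 kcal/mol barrier in enthalpy above the reactant at its lowest located minimum at ωB97M-V/def2-TZVP//B3LYP-D3(BJ)/def2-SVP in the gas phase. Free energy then gives a 37.0 kcal/mol barrier in free energy (harmonic, 1 atm) above the reactant at its lowest located minimum at ωB97M-V/def2-TZVP//B3LYP-D3(BJ)/def2-SVP in the gas phase.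

The level of the geometries has its own shifts to note. At B3LYP-D3(BJ)/def2-SVP in the gas phase, electronic energy with zero-point energy in place of electronic energy lowers the barrier, counted from the reactant at its lowest located minimum, by 1.3 kcal/mol. At B3LYP-D3(BJ)/def2-SVP in the gas phase, enthalpy in place of electronic energy lowers the barrier, counted from the reactant at its lowest located minimum, by 1.6 kcal/mol. At B3LYP-D3(BJ)/def2-SVP in the gas phase, free energy (harmonic, 1 atm) in place of electronic energy lowers the barrier, counted from the reactant at its lowest located minimum, by 1.1 kcal/mol.

Now the low modes. The treatment after Grimme places each vibration's entropy between that of a harmonic oscillator and that of a free rotor, the softer the vibration the closer to the rotor, while zero-point energy and enthalpy stay harmonic. With that treatment the step has a 37.1 kcal/mol barrier in free energy (low modes after Grimme, 1 atm) above the reactant at its lowest located minimum at ωB97M-V/def2-TZVP//B3LYP-D3(BJ)/def2-SVP in the gas phase.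

The standard state is the remaining switch. The harmonic treatment there gives a 37.0 kcal/mol barrier in free energy (harmonic, 1 M) above the reactant at its lowest located minimum at ωB97M-V/def2-TZVP//B3LYP-D3(BJ)/def2-SVP in the gas phase. The low-mode treatment there gives a 37.1 kcal/mol barrier in free energy (low modes after Grimme, 1 M) above the reactant at its lowest located minimum at ωB97M-V/def2-TZVP//B3LYP-D3(BJ)/def2-SVP in the gas phase.

Next, the same geometries at other levels. With the saddle point and the minima on both sides kept as optimised at B3LYP-D3(BJ)/def2-SVP, the barrier in electronic energy above the reactant at its lowest located minimum in the gas phase comes to 36.0 kcal/mol at B3LYP-D3(BJ)/def2-SVP, 34.0 kcal/mol at B3LYP-D3(BJ)/6-31G(d), 36.4 kcal/mol at ωB97X-D/def2-TZVP and 38.1 kcal/mol at ωB97M-V/def2-TZVP. Against the level of the geometries, one change of basis set stands out on its own line: from B3LYP-D3(BJ)/def2-SVP to B3LYP-D3(BJ)/6-31G(d)//B3LYP-D3(BJ)/def2-SVP the barrier, counted from the reactant at its lowest located minimum, falls by 2.0 kcal/mol; both barriers are in electronic energy in the gas phase. The other functional gets its own line too: from B3LYP-D3(BJ)/def2-SVP to ωB97X-D/def2-TZVP//B3LYP-D3(BJ)/def2-SVP the barrier, counted from the reactant at its lowest located minimum, moves by 0.4 kcal/mol: the two values count as about the same; both barriers are in electronic energy in the gas phase.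

Where does the step lead? The path closes with a reaction energy of 5.7 kcal/mol in electronic energy between the minima at the two ends of the path at B3LYP-D3(BJ)/def2-SVP in the gas phase. The path also has a reaction energy of -9.0 kcal/mol in electronic energy between the minima at the two ends of the path at ωB97M-V/def2-TZVP//B3LYP-D3(BJ)/def2-SVP in the gas phase.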